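Question: for the loss of carbon dioxide from `[H]/N=[C:9]([C:3](=O)[OH:5])/[C:1](C)=[CH:8]\C`, how high is the barrier, how long are the breaking bonds at the saddle point, and where on the path does that point lie?

The forecaster could see the drawn reactant, the two products `C[CH2:8][C:1](C)=[C:9]=N` and `O=[C:3]=[O:5]`, and the list of bonds that change. It could see no energy, no distance and no bond order. What the drawing shows is this. The acid group hangs on the imine carbon C9 through C3. C9 is also joined to C1, and C1 carries a double bond to C8. The acid hydrogen H5 sits on O5. In the step the C8-H5 bond forms, the O5-H5 bond breaks and the C3-C9 bond breaks. The atoms H5, O5, C3, C9, C1 and C8 close a ring of six at the transition state. In the product C9 stands between C1 and nitrogen with a double bond on each side.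

The forecaster reasoned that this is a cyclic hydrogen shift with loss of carbon dioxide, of a kind that should need strong heating. It expected the barrier to lie somewhat above that of an ordinary unsaturated acid, because a cumulated product was thought to be costly to make. The forecaster pictured hydrogen transfer and carbon-carbon cleavage going on side by side. O5-H5 should then be moderately stretched at the saddle point, and C3-C9 was expected to be strongly lengthened. The forecaster judged that the product is not strongly favoured, so the transition state should be central.

Now the calculation, beginning with geometry. The O5-H5 bond starts from an O5-H5 distance of 0.97 Å at the reactant end of the path, and the optimised saddle point has an O5-H5 distance of 1.54 Å at the transition state. On this length, the forecast of 1.25 Å for O5-H5 was 0.29 Å too short. The hydrogen's new partner comes next: the same structure shows a C8-H5 distance of 1.21 Å. The bond to the leaving carboxyl carbon has a C3-C9 distance of 1.54 Å at the reactant end of the path and a C3-C9 distance of 1.76 Å at the transition state. The forecast of 2.05 Å for C3-C9 was 0.29 Å too long.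

The motion across the saddle point is described by a single imaginary frequency of 768i cm-1, and of the stretching of the three forming and breaking bonds in the imaginary mode, O5-H5 makes up 65%.

For the energy a convention is needed: unless something else is named, an energy here is an electronic energy at ωB97M-V/def2-TZVP on geometries from B3LYP-D3(BJ)/def2-SVP in the gas phase, and a barrier is counted from the minimum at the reactant end of the path. The climb comes out as a 44.3 kcal/mol barrier in electronic energy above the minimum at the reactant end of the path at ωB97M-V/def2-TZVP//B3LYP-D3(BJ)/def2-SVP in the gas phase. Set against that value, the blind forecast of 38.0 kcal/mol for the barrier in electronic energy above the minimum at the reactant end of the path at ωB97M-V/def2-TZVP//B3LYP-D3(BJ)/def2-SVP in the gas phase was 6.3 kcal/mol too low.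

What remains is the place of the saddle point on the path, which is read from bond orders; bond orders are Wiberg bond orders in the IAO basis and charges are IAO charges, at B3LYP-D3(BJ)/def2-SVP. For the hydrogen, O5-H5 has made 73% of its change in bond order at the transition state, and C8-H5 has made 63% of its change in bond order. For the carbon-carbon bond, C3-C9 has made 33% of its change in bond order. Hydrogen transfer thus runs ahead of carbon-carbon cleavage, rather than side by side with it as the forecaster pictured. Over the whole set, on average the three forming and breaking bonds stand at 57% of their change in bond order. As to position, the blind forecast that the transition state would be central holds: the transition state is central.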